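What sits on the reacting atoms, before any energy is asked for? Take the hydrogen member as drawn: `[CH:1]#[N+:2][S-:4].CC[C:9](C=O)=[CH2:6]>>CC[C@@:9]1(C=O)[S:4][N:2]=[CH:1][CH2:6]1`. In `[CH:1]#[N+:2][S-:4]` C1 carries a hydrogen and a triple bond to N2, N2 carries the positive formal charge, and S4 at the far end of the chain carries the negative one. In `[CH2:6]=[C:9](C=O)CC` the double bond joins C6, a bare methylene end, to C9, and C9 bears an ethyl group and a formyl group.

What has to change? C1-C6 forms and S4-C9 forms. C6-C9 drops to a single bond, and C1-N2 drops to a double bond. The product as drawn, `CC[C@]1(C=O)CC=NS1`, holds a five-membered ring with sulfur and nitrogen as neighbours.

What differs from member to member? Only the group on C1, the atom that receives the new bond from C6. The partner with the formyl group is the same throughout. As drawn, `C[C:1]#[N+:2][S-:4]` has a methyl group on C1, `FC(F)[C:1]#[N+:2][S-:4]` a difluoromethyl group and `N#CC[C:1]#[N+:2][S-:4]` a cyanomethyl group. The hydrogen member has no carbon attached to C1, while the other three have a saturated carbon there. In the methyl member that carbon bears hydrogens alone. In the difluoromethyl member it bears two fluorines, and in the cyanomethyl member it bears a cyano group.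

What might be anticipated from these drawings alone? The forecaster reasoned that the formyl group would leave the alkene electron-poor. It thought that the filled orbital of the three-atom unit and the empty orbital of the alkene would carry the main interaction. Groups that drain density from C1 should weaken that interaction and push the barrier up. The forecaster judged that two fluorines on the adjacent carbon would pull harder than a cyano group, which it mistakenly placed one bond further out, though that group also sits on the adjacent carbon. Difluoromethyl should then stand highest, with cyanomethyl just below it. Methyl should help a little by donating. The forecaster expected that the cheaper bending of the unsubstituted unit would outweigh this gain. Hydrogen should stand lowest with methyl a little above it, and the two withdrawing members should lie clearly above that pair.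

A sceptic first wants the yardstick fixed. Barriers are counted from the separated molecules; unless something else is named they are given in electronic energy, in the gas phase, at ωB97M-V/def2-TZVP//B3LYP-D3(BJ)/def2-SVP.

Now the four heights from the calculation. The blind forecast that the barriers would rise in the order the hydrogen member, the methyl member, the cyanomethyl member and the difluoromethyl member does not hold: in rising order of the barrier in electronic energy above the separated molecules at ωB97M-V/def2-TZVP//B3LYP-D3(BJ)/def2-SVP in the gas phase: the cyanomethyl member, 4.7 kcal/mol, and the difluoromethyl member, 5.2 kcal/mol, about the same; the hydrogen member, 7.7 kcal/mol, and the methyl member, 7.9 kcal/mol, about the same. The computed series spans a range of 3.2 kcal/mol between the lowest and the highest value of the barrier in electronic energy above the separated molecules at ωB97M-V/def2-TZVP//B3LYP-D3(BJ)/def2-SVP in the gas phase in the series.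

What else differs among the four at the saddle point? The measures of bonding need a definition. The bond orders are of Wiberg's kind, in the IAO basis and the charges are IAO charges, at B3LYP-D3(BJ)/def2-SVP. Where on the path does the saddle point stand? The transition state is early in all four members.

How far have the new bonds come? Of the two, C1-C6 has covered 26% of the way to its product bond order at the transition state of the hydrogen member, and S4-C9 has covered 15% of the way to its product bond order. For comparison, C1-C6 has covered 28% of the way to its product bond order at the transition state of the methyl member, and S4-C9 has covered 18% of the way to its product bond order.

And the distance between S4 and C9 at the saddle point? The optimised structures have S4-C9 at 2.99 Å at the transition state of the hydrogen member and S4-C9 at 2.99 Å at the transition state of the cyanomethyl member. Beside these stand S4-C9 at 3.02 Å at the transition state of the difluoromethyl member and S4-C9 at 2.89 Å at the transition state of the methyl member.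

What charge does C1 carry at that point? The calculation has a charge of -0.04 e on C1 at the transition state of the hydrogen member and a charge of 0.14 e on C1 at the transition state of the methyl member. The two remaining members carry a charge of 0.07 e on C1 at the transition state of the difluoromethyl member and a charge of 0.12 e on C1 at the transition state of the cyanomethyl member.

Does the charge on C1 go along with the barrier here?

Among the four members, in two of the three pairs that differ in both, the lower barrier in electronic energy above the separated molecules at ωB97M-V/def2-TZVP//B3LYP-D3(BJ)/def2-SVP in the gas phase goes with the more positive charge on C1 at the transition state, in the other one with the more negative: the two do not go one way together; in one further pair the barrier differs though that charge does not.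

Now the reaction energies. In rising order of the reaction energy in electronic energy between the separate, relaxed molecules of the two sides at ωB97M-V/def2-TZVP//B3LYP-D3(BJ)/def2-SVP in the gas phase: the difluoromethyl member, -57.7 kcal/mol, and the cyanomethyl member, -57.4 kcal/mol, about the same; the hydrogen member, -51.0 kcal/mol; the methyl member, -48.7 kcal/mol.

Does the reaction energy go along with the barrier here?

Among the four members, in every pair that differs in both, the lower barrier in electronic energy above the separated molecules at ωB97M-V/def2-TZVP//B3LYP-D3(BJ)/def2-SVP in the gas phase goes with the lower reaction energy between the separate, relaxed molecules of the two sides.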